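Notes to self on this step, working from the drawn structures. The two partners are `C[C:2](O)=[O:9]` and `C#[C:6][C:1](=O)[OH:7]`. In the first, C2 carries a methyl group, a hydroxyl group and the doubly bonded O9. In the second, C6 is the inner carbon of the ethynyl group and is joined directly to the carboxyl carbon C1, while H7 is the acid hydrogen on O7. On the other side stand `C#[C:6][C:2](C)(O)[OH:9]` and `O=[C:1]=[O:7]`. Reading across, C2-C6 forms and O9-H7 forms, while C1-C6 breaks and O7-H7 breaks. C1-O7 rises to a double bond and C2-O9 drops to a single bond. So the ethynyl group ends up on C2, and H7 ends up on O9. At the saddle point the reacting atoms form a ring of six atoms: C2, O9, H7, O7, C1 and C6.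

That saddle point and the minima on both sides were optimised at B3LYP-D3(BJ)/def2-SVP; every other level here is a single point on those geometries. Open questions: how high is the barrier at the geometry's own level, what is the reaction energy there, and by how much do the values differ at the other two levels?

Barriers are counted from the separated molecules; unless something else is named they are given in electronic energy, in the gas phase, at B3LYP-D3(BJ)/def2-SVP. The calculation arrives at a barrier of 37.1 kcal/mol in electronic energy above the separated molecules at B3LYP-D3(BJ)/def2-SVP in the gas phase. For the overall reaction it has a reaction energy of -1.1 kcal/mol in electronic energy between the separate, relaxed molecules of the two sides at B3LYP-D3(BJ)/def2-SVP in the gas phase.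

Next level to go through: B3LYP/def2-SVP, with the same basis set in its name. Single points there yield a barrier of 43.0 kcal/mol in electronic energy above the separated molecules at B3LYP/def2-SVP//B3LYP-D3(BJ)/def2-SVP in the gas phase. For the reaction they yield a reaction energy of 0.2 kcal/mol in electronic energy between the separate, relaxed molecules of the two sides at B3LYP/def2-SVP//B3LYP-D3(BJ)/def2-SVP in the gas phase. Which way does the barrier shift, and by how much? In electronic energy in the gas phase, the change from B3LYP-D3(BJ)/def2-SVP to B3LYP/def2-SVP//B3LYP-D3(BJ)/def2-SVP raises the barrier, counted from the separated molecules, by 5.9 kcal/mol.

Now the level with another functional and another basis set in its name, M06-2X/def2-TZVP. Its single points come to a barrier of 43.4 kcal/mol in electronic energy above the separated molecules at M06-2X/def2-TZVP//B3LYP-D3(BJ)/def2-SVP in the gas phase. The reaction comes out as a reaction energy of -5.1 kcal/mol in electronic energy between the separate, relaxed molecules of the two sides at M06-2X/def2-TZVP//B3LYP-D3(BJ)/def2-SVP in the gas phase. Same question for the shift here. In electronic energy in the gas phase, the change from B3LYP-D3(BJ)/def2-SVP to M06-2X/def2-TZVP//B3LYP-D3(BJ)/def2-SVP raises the barrier, counted from the separated molecules, by 6.3 kcal/mol.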